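`COC(=O)[C:2]#[N+:5][N-:3]C.C[CH:8]=[O:7]`

The reacting end of the first molecule is a chain of three atoms. C2 carries a methyl ester group and is drawn triply bonded to N5, which bears the formal positive charge. N5 is bonded to N3, which bears the formal negative charge and a methyl group. In the second molecule, the carbonyl carbon C8 carries a methyl group and a hydrogen, and O7 is its doubly bonded oxygen. The reaction as drawn is `COC(=O)[C:2]#[N+:5][N-:3]C.C[CH:8]=[O:7]>>COC(=O)[C:2]1=[N:5][N:3](C)[C@H:8](C)[O:7]1`. Two bonds form, C2-O7 and N3-C8. O7-C8 drops to a single bond, and C2-N5 is drawn as a double bond in the product. The product holds a five-membered ring of O7, C2, N5, N3 and C8. The step drawn here, read from left to right, is a 1,3-dipolar cycloaddition of a nitrile imine to a carbonyl group.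

How high is the barrier of this step, and from which point is it counted? How far does that figure move when the level of theory or the medium changes? Energies are given in electronic energy at ωB97M-V/def2-TZVP//B3LYP-D3(BJ)/def2-SVP in the gas phase, unless something else is named, and a barrier is counted from the separated molecules. For this saddle point the calculation finds an 8.3 kcal/mol barrier in electronic energy above the separated molecules at ωB97M-V/def2-TZVP//B3LYP-D3(BJ)/def2-SVP in the gas phase. The two molecules also form a complex, and this minimum is a starting point of its own. The same saddle point then carries a 14.8 kcal/mol barrier in electronic energy above the complex of the two partners at ωB97M-V/def2-TZVP//B3LYP-D3(BJ)/def2-SVP in the gas phase. The two starting points can also be compared at the level of the geometries. Counted from the complex of the two partners the barrier in electronic energy at B3LYP-D3(BJ)/def2-SVP in the gas phase is 9.0 kcal/mol higher than counted from the separated molecules. The depth of the complex is no sharp number here: in a double-zeta basis close partners borrow each other's basis functions, and that lowers both the complex and the transition state by a few kcal/mol against the separated molecules.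

The next thing varied is the level of theory, with every structure kept in place. The barrier in electronic energy above the separated molecules in the gas phase, always with the saddle point and the minima on both sides as optimised at B3LYP-D3(BJ)/def2-SVP, comes to 4.3 kcal/mol at B3LYP-D3(BJ)/def2-SVP, 7.8 kcal/mol at B3LYP-D3(BJ)/def2-TZVP, 7.1 kcal/mol at M06-2X/6-31G(d), 10.7 kcal/mol at ωB97X-D/def2-TZVP and 8.3 kcal/mol at ωB97M-V/def2-TZVP. Each of these values can be set against the level of the geometries. With the functional kept, in electronic energy in the gas phase, the change from B3LYP-D3(BJ)/def2-SVP to B3LYP-D3(BJ)/def2-TZVP//B3LYP-D3(BJ)/def2-SVP raises the barrier, counted from the separated molecules, by 3.5 kcal/mol. With the functional changed as well, in electronic energy in the gas phase, the change from B3LYP-D3(BJ)/def2-SVP to M06-2X/6-31G(d)//B3LYP-D3(BJ)/def2-SVP raises the barrier, counted from the separated molecules, by 2.8 kcal/mol, and in electronic energy in the gas phase, the change from B3LYP-D3(BJ)/def2-SVP to ωB97X-D/def2-TZVP//B3LYP-D3(BJ)/def2-SVP raises the barrier, counted from the separated molecules, by 6.4 kcal/mol.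

The medium comes last, again on the same structures. Going from the gas phase to a conductor-like polarizable continuum model of acetonitrile at B3LYP-D3(BJ)/def2-SVP, in electronic energy, raises the barrier, counted from the separated molecules, by 2.3 kcal/mol, and going from the gas phase to the SMD (solvation model based on density) continuum model of acetonitrile at B3LYP-D3(BJ)/def2-SVP, in electronic energy, raises the barrier, counted from the separated molecules, by 2.3 kcal/mol. The second medium gives its own pair of shifts. Going from the gas phase to a conductor-like polarizable continuum model of toluene at B3LYP-D3(BJ)/def2-SVP, in electronic energy, raises the barrier, counted from the separated molecules, by 1.3 kcal/mol, and going from the gas phase to the SMD (solvation model based on density) continuum model of toluene at B3LYP-D3(BJ)/def2-SVP, in electronic energy, raises the barrier, counted from the separated molecules, by 1.3 kcal/mol.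

There remains the place where the step leads, the five-membered ring. The path has a -42.4 kcal/mol reaction energy in electronic energy between the minima at the two ends of the path at B3LYP-D3(BJ)/def2-SVP in the gas phase. The step shows a -50.0 kcal/mol reaction energy in electronic energy between the minima at the two ends of the path at ωB97M-V/def2-TZVP//B3LYP-D3(BJ)/def2-SVP in the gas phase.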